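In the labelled reactant `C[C@H:5]1[C:3](=[O:7])[CH2:2][CH:4]=[C:9]1C(F)(F)F`, a methyl group sits on C5 and a trifluoromethyl group on the neighbouring C9. C5 is bonded to the carbonyl carbon C3, and C9 is joined by a double bond to C4. The remaining ring atom, C2, is a methylene carbon bonded to both C4 and C3. The ring counts five atoms, all of them carbon, and the carbonyl oxygen O7 stands outside it. C3 has two ring neighbours: C5, which bears the methyl group, and C2, which bears only hydrogens.

The step as drawn is `C[C@H:5]1[C:3](=[O:7])[CH2:2][CH:4]=[C:9]1C(F)(F)F>>C/[CH:5]=[C:9](\C(F)(F)F)[CH:4]=[CH2:2].[C-:3]#[O+:7]`. Reading the two sides against each other, C3 and O7 leave the ring as carbon monoxide, and the other four ring carbons remain as an open chain. C5-C3 breaks and C2-C3 breaks, and these are the two ring bonds at C3. C3-O7 is a double bond in the ketone and is drawn as a triple bond in carbon monoxide. C5-C9 rises to a double bond, C4-C2 rises to a double bond, and C9-C4 drops to a single bond. The four carbons C5, C9, C4 and C2 now form the diene `[CH2:2]=[CH:4]/[C:9](=[CH:5]/C)C(F)(F)F`, with the methyl group on C5 at one end, the trifluoromethyl group on the inner carbon C9, and a methylene end at C2. C5 is a stereocentre in the reactant and a doubly bonded carbon in the diene, and neither product contains a ring.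

How high is the saddle point on the way from the ring to the diene and carbon monoxide? Each number in a solvent rests on single points at the gas-phase geometries, in electronic energy at B3LYP-D3(BJ)/def2-SVP, and is set against the gas phase; the barrier is counted from the minimum at the reactant end of the path; up to 0.5 kcal/mol counts as about the same. For this step the calculation gives a barrier of 52.1 kcal/mol in the gas phase. C3 is the atom that departs from the ring here, and O7 stays bonded to it. In acetonitrile the conductor-like model raises the barrier by 2.0 kcal/mol and SMD raises it by 3.4 kcal/mol. In toluene the conductor-like model raises the barrier by 1.1 kcal/mol and SMD raises it by 2.5 kcal/mol. In the conductor-like model the barrier comes out 0.9 kcal/mol higher in acetonitrile than in toluene. By charge is meant the IAO charge. The labelled atoms are the five ring carbons of the reactant as drawn, C5, C3, C2, C4 and C9, and the carbonyl oxygen O7, and the bonds that change at them are C5-C3, C2-C3, C5-C9, C4-C2, C3-O7 and C9-C4. Signs aside, the labelled atoms bear 0.38 e less charge at the transition state than at the reactant end of the path. In every 100 steps computed alike whose labelled atoms bear over 0.10 e less charge, signs aside, at the transition state, acetonitrile in the conductor-like model lowers the barrier in 31, raises it in 33 and leaves it about the same in 36: this step belongs to the 33 with the higher barrier; in SMD acetonitrile raises this step's barrier.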